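Student: What has to happen for bromoethane to put an ethyl group on the amine nitrogen of this compound?

Tutor: How high is the barrier to that new bond? Let us work toward it from the drawing, which is the step itself: `c1(cc2C[N:6](Cc3c(C)cccc3C)CCn2cc1O)=O.C[CH2:4][Br:2]>>Cc1cccc(C)c1C[N@@+:6]1([CH2:4]C)CCn2cc(O)c(=O)cc2C1.[Br-:2]`. As drawn, the step is a displacement of halide from an alkyl halide by a tertiary amine.

Look at the two reacting centres. N6 is a ring nitrogen bearing three carbons: two belong to its ring, and the third is a methylene group that links it to a benzene ring with a methyl group on each side of the link. C4 is the methylene carbon of the bromoethane; it carries Br2, a methyl group and two hydrogens. One bond forms, N6-C4, and one breaks, C4-Br2. In the product N6 bears four carbons and a formal positive charge, and Br2 stands alone as bromide.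

What do these two bonds look like at the transition state? The optimised bromoethane has C4-Br2 measuring 1.96 Å at the reactant end of the path. The cation has an N6-C4 separation of 1.52 Å at the path's product end. Between these two pictures stands the saddle point, with N6-C4 measuring 1.99 Å and C4-Br2 at 2.55 Å at the transition state.

Now ask how far each bond has changed in that picture; for this question, GFN2-xTB supplied charges and Wiberg bond orders. The saddle point shows an N6-C4 bond order of 0.35 at the transition state and a C4-Br2 bond order of 0.52.

Which partner gives electrons? In the calculation, the substrate has given up charge at the transition state, and the bromoethane has taken up charge at the transition state.

That leaves your question of cost: how high is the climb? The coordinates and energies come from a neural network potential, OrbMol v2. Values are gas-phase electronic energy, measured from the separated molecules, save where noted. The step comes out with a 34.0 kcal/mol barrier. The barrier rests on a single initial conformer. The potential approximates ωB97M-V/def2-TZVPD.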